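In `C[N+:9](=[CH2:8])[N-:6]C(=O)C(F)(F)F` the methylene carbon C8 is doubly bonded to N9, which also carries a methyl group and a formal positive charge. N9 is singly bonded to N6, which carries a formal negative charge and a trifluoroacetyl group, attached through its carbonyl carbon. In `c1coc([C:4]#[CH:3])c1` the terminal alkyne carbon C3 bears one hydrogen and is triply bonded to C4, and C4 is attached to a furan ring at the ring carbon next to the oxygen. The product drawn is `C[N:9]1[CH2:8][CH:3]=[C:4](c2ccco2)[N:6]1C(=O)C(F)(F)F`. The step drawn here, read from left to right, is a 1,3-dipolar cycloaddition of an azomethine imine to an alkyne.

The two molecules are joined at both ends of each reacting unit. C8-C3 is a new bond between the methylene carbon and the terminal alkyne carbon. N6-C4 is the other new bond, between the acylated nitrogen and the alkyne carbon that bears the furan ring. The carbon-nitrogen double bond of the reactant is gone: C8-N9 drops to a single bond. C3-C4, triple in the alkyne, is a double bond in the product. N6 and N9 carry no formal charge on the product side. The product contains a five-membered ring with two adjacent nitrogen atoms and one carbon-carbon double bond. The furan ring stands on the alkene carbon attached to the acylated nitrogen, and the alkene carbon that bears hydrogen is attached to the methylene carbon.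

The energies are electronic, in the gas phase; one set of geometries, optimised at B3LYP-D3(BJ)/def2-SVP, serves both levels; reaction energies are differences between the separate, relaxed molecules of the two sides. For this step the calculation gives a reaction energy of -61.3 kcal/mol at B3LYP-D3(BJ)/def2-SVP and of -51.6 kcal/mol at B3LYP-D3(BJ)/def2-TZVP; the shift is +9.7 kcal/mol. Among the 448 steps counted for this class, the median shift is +9.2 kcal/mol and eight of ten fall between +8.2 kcal/mol and +10.2 kcal/mol; not among those counted, this step lies inside that span. With a further step of this class in hand, the estimate of the reaction energy at B3LYP-D3(BJ)/def2-TZVP is the value at B3LYP-D3(BJ)/def2-SVP plus 9.2 kcal/mol, with a margin of 1.0 kcal/mol, as far as that span reaches from the median; the margin is on the shift between the two levels alone, not on how accurate either level is. Applied to this step, the rule turns -61.3 kcal/mol into -52.1 kcal/mol (plus 9.2 kcal/mol); the calculation at B3LYP-D3(BJ)/def2-TZVP has -51.6 kcal/mol, a gap of 0.5 kcal/mol, inside the margin; if the 9.2 kcal/mol is left out, the gap comes to 9.7 kcal/mol.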